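The ring of four reacting atoms at the saddle point of `[H]/N=[C:7](/C)[NH:5][C:8](=C)[O:6]C>>[H]/N=[C:7](/C)[O:6]C.C=[C:8]=[NH:5]` consists of C7, O6, C8 and N5. The drawn structures show what has to change in it. On the left, N5 is joined to both C7 and C8, O6 stands on C8, and a methyl group stands on O6. C7 also carries a methyl group and a double bond to the other nitrogen, and C8 carries a methylene end. On the right, one molecule has O6 on C7, and the second molecule holds N5 and C8 with that methylene end. C7-O6 forms. N5-C7 and C8-O6 break. N5-C8 rises to a double bond. One molecule thus becomes two, and the methoxy group has passed from one carbon to the other.

The saddle point and the minima on both sides were optimised at B3LYP-D3(BJ)/def2-SVP, in gas phase, and those structures stay fixed throughout this discussion. Three questions are open. How high does the saddle point stand above the minimum at the reactant end? What separates the minima at the two ends? How far do those two numbers differ from level to level on these structures? What follows is electronic energy at B3LYP-D3(BJ)/def2-SVP in the gas phase wherever nothing else is named, with each barrier counted from the minimum at the reactant end of the path. The step has a barrier in electronic energy above the minimum at the reactant end of the path at B3LYP-D3(BJ)/def2-SVP in the gas phase that comes to 73.6 kcal/mol. Between the two ends of the path lies a reaction energy in electronic energy between the minima at the two ends of the path at B3LYP-D3(BJ)/def2-SVP in the gas phase that comes to 23.4 kcal/mol.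

The other levels are single-point evaluations on the optimised structures, and the discussion ranks none of them; only this saddle point and its two minima are in view. The first evaluation to consider, which shares its basis set with the level of the geometry, returns a barrier in electronic energy above the minimum at the reactant end of the path at B3LYP/def2-SVP//B3LYP-D3(BJ)/def2-SVP in the gas phase that comes to 75.0 kcal/mol. For the two ends of the path it returns a reaction energy in electronic energy between the minima at the two ends of the path at B3LYP/def2-SVP//B3LYP-D3(BJ)/def2-SVP in the gas phase that comes to 23.3 kcal/mol. In electronic energy in the gas phase, the change from B3LYP-D3(BJ)/def2-SVP to B3LYP/def2-SVP//B3LYP-D3(BJ)/def2-SVP raises the barrier, counted from the minimum at the reactant end of the path, by 1.5 kcal/mol.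

Two further levels share one basis set and are taken in turn. The first of them yields a barrier in electronic energy above the minimum at the reactant end of the path at M06-2X/def2-TZVP//B3LYP-D3(BJ)/def2-SVP in the gas phase that comes to 74.2 kcal/mol, and for the ends of the path a reaction energy in electronic energy between the minima at the two ends of the path at M06-2X/def2-TZVP//B3LYP-D3(BJ)/def2-SVP in the gas phase that comes to 21.0 kcal/mol. In electronic energy in the gas phase, the change from B3LYP-D3(BJ)/def2-SVP to M06-2X/def2-TZVP//B3LYP-D3(BJ)/def2-SVP moves the barrier, counted from the minimum at the reactant end of the path, by 0.7 kcal/mol, which counts as about the same. The second yields a barrier in electronic energy above the minimum at the reactant end of the path at ωB97M-V/def2-TZVP//B3LYP-D3(BJ)/def2-SVP in the gas phase that comes to 72.7 kcal/mol, and for the ends of the path a reaction energy in electronic energy between the minima at the two ends of the path at ωB97M-V/def2-TZVP//B3LYP-D3(BJ)/def2-SVP in the gas phase that comes to 20.8 kcal/mol. In electronic energy in the gas phase, the change from B3LYP-D3(BJ)/def2-SVP to ωB97M-V/def2-TZVP//B3LYP-D3(BJ)/def2-SVP moves the barrier, counted from the minimum at the reactant end of the path, by 0.9 kcal/mol, which counts as about the same.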